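I start with what is drawn. The reactant is `CC(C=O)CCN`, with labels `CC(C[CH2:7][NH2:8])[CH:3]=[O:4]`. C3 is an aldehyde carbon, double-bonded to O4. C7 is a methylene carbon that carries the amino nitrogen N8. Between C7 and C3 lie one methylene carbon and the carbon that bears the methyl group. The product is `[H]/[N:8]=[CH:7]/CC(C)[CH2:3][OH:4]`. There C3 is a methylene carbon bearing a hydroxyl group, and C7 is doubly bonded to N8.

I list the changes. C7-H7 breaks. C3-H7 forms. N8-H8 breaks. O4-H8 forms. C7-N8 rises to a double bond. C3-O4 drops to a single bond. Two hydrogens cross from the amine end to the aldehyde end. The reacting atoms C7, H7, C3, O4, H8 and N8 close a ring of six atoms at the transition state.

What would one expect with nothing but these structures? The forecaster reasoned that the lone pair on nitrogen should push H7 off C7 as a hydride. It thought that the aldehyde carbon would accept that hydride readily. The forecaster judged the amine proton to be weakly acidic and the carbonyl oxygen weakly basic. It reasoned that H8 would therefore move only once negative charge had built on O4. So C3-H7 was expected to change before N8-H8. The forecaster pictured two recognizable stages through one saddle point, with the proton expected to finish its transfer beyond the top. It reasoned that the bonds traded should roughly balance in strength, so that the transition state should sit midway. For the height, the forecaster thought that a neutral, uncatalysed transfer of this kind would cost a good deal of energy.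

Now I walk the path. I fix my terms: by bond order is meant the Wiberg bond order in the IAO basis, by charge the IAO charge. I fix my energies: what follows is electronic energy at B3LYP-D3(BJ)/def2-SVP in the gas phase wherever nothing else is named, with each barrier counted from the minimum at the reactant end of the path.

I look at the reactant end, at where the two hydrogens stand against their old and new partners. The calculation gives that at 3% of the stretch of the path in which the bonds change the electronic energy at B3LYP-D3(BJ)/def2-SVP in the gas phase is 14.1 kcal/mol above the minimum at the reactant end of the path, with C3-H7 at 1.95 Å (bond order 0.05), O4-H8 at 1.75 Å (0.06), C7-H7 at 1.12 Å (0.88), N8-H8 at 1.04 Å (0.86).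

Next question: where is the top? The calculation places it so that the transition state comes at 48% of the stretch of the path in which the bonds change. On the position: the blind forecast that the transition state would be central holds: judged by how far the bond changes have come, the transition state is central.

Which hydrogen goes over ahead of the other? On the sequence: the forecast that C3-H7 would change before N8-H8 along the path holds: along the path N8-H8 lags behind C3-H7. For the other pair of bonds, along the path C7-H7 changes before N8-H8.

Does that make separate phases? On the shape of the path: the blind forecast that the path would run in two stages does not hold: the path runs in one stage.

I move on past the top and look at the same four bonds again, with an eye on H8. The calculation gives that at 75% of the stretch of the path in which the bonds change the electronic energy at B3LYP-D3(BJ)/def2-SVP in the gas phase is 21.3 kcal/mol above the minimum at the reactant end of the path, with C3-H7 at 1.12 Å (bond order 0.87), O4-H8 at 1.00 Å (0.68), C7-H7 at 1.89 Å (0.06), N8-H8 at 1.52 Å (0.20).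

How high is the top? The calculation gives a 39.1 kcal/mol barrier in electronic energy above the minimum at the reactant end of the path at B3LYP-D3(BJ)/def2-SVP in the gas phase. A second energy on the same geometry gives a 43.9 kcal/mol barrier in electronic energy above the minimum at the reactant end of the path at ωB97M-V/def2-TZVP//B3LYP-D3(BJ)/def2-SVP in the gas phase. On the height: the blind forecast of 36.0 kcal/mol for the barrier in electronic energy above the minimum at the reactant end of the path at B3LYP-D3(BJ)/def2-SVP in the gas phase came out 3.1 kcal/mol too low.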